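`C[B:2](C)[C@@H:5]1[CH:8]=[CH:6][C:4](c2ccco2)=[CH:7]1`

A dimethylboryl group sits on the ring carbon C5, and a furyl group, joined through the carbon next to its oxygen, sits on the ring carbon C4, in the step `C[B:2](C)[C@@H:5]1[CH:8]=[CH:6][C:4](c2ccco2)=[CH:7]1>>C[B:2](C)[C@H:8]1[CH:5]=[CH:7][C:4](c2ccco2)=[CH:6]1`. The step drawn here, read from left to right, is a [1,5]-sigmatropic shift of a boryl group around a cyclopentadiene ring. The two sides of this step are mirror images of one molecule, which a drawing without stereo marks does not show: the step is degenerate. The reactant has a five-membered carbon ring. C5 is its one saturated carbon and bears boron and one hydrogen, and its ring neighbours are C7 and C8, each with one hydrogen. The ring holds two double bonds, C8-C6 and C4-C7, joined by the single bond C6-C4. Boron carries two methyl groups and is three-coordinate as drawn. The carbon that takes up boron is C8, a doubly bonded ring carbon next to C5. The B2-C8 bond forms and the B2-C5 bond breaks. C5-C7 rises to a double bond, C6-C4 rises to a double bond, C8-C6 drops to a single bond, and C4-C7 drops to a single bond. In the product, C8 is the saturated ring carbon, bearing boron and one hydrogen, and C5 is a doubly bonded ring carbon with one hydrogen. Both barriers are electronic energies in the gas phase, counted from the reactant at its lowest located minimum, on geometries from B3LYP-D3(BJ)/def2-SVP. This step's barrier is 3.8 kcal/mol at M06-2X/def2-TZVP and 4.7 kcal/mol at ωB97M-V/def2-TZVP: it moves by +0.9 kcal/mol. Computed alike, 92 steps of its class show a median move of +0.9 kcal/mol; eight of ten moves range from +0.1 kcal/mol to +1.4 kcal/mol: this step lies inside that span. Take what M06-2X/def2-TZVP gives for the barrier of a next step computed alike, add the class's median, and the result estimates the ωB97M-V/def2-TZVP barrier within an allowance of 0.8 kcal/mol: for eight of ten or more of the counted steps the allowance was enough. By themselves this step's two barriers differ by 0.9 kcal/mol; after the median is added the sum, 4.7 kcal/mol, stands 0.0 kcal/mol away, within the allowance. This step is not among the 92 steps counted.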